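The ring of six reacting atoms at the saddle point of `CS[C:9]([O:5][C@H:3](C#N)[CH2:7]C)=[S:8]>>C/[CH:7]=[CH:3]\C#N.CS[C:9](=[O:5])[SH:8]` runs from S8 through H7, C7, C3 and O5 to C9 and closes on S8. As drawn, from left to right, this step is a Chugaev elimination.

In the reactant, O5 links C3, which bears the cyano group, to C9, which bears the sulfur-bound methyl group and is doubly bonded to S8. C7 stands next to C3 and carries H7 and a methyl group. Reading the two sides of the step, H7-S8 forms, H7-C7 breaks and C3-O5 breaks. C7-C3 rises to a double bond, O5-C9 rises to a double bond, and C9-S8 drops to a single bond. The products are `C/C=C\C#N` and `CSC(=O)S`.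

The saddle point and the minima on both sides were optimised at B3LYP-D3(BJ)/def2-SVP in the gas phase; every other level discussed here is a single point on those geometries. What, then, is the barrier of this one saddle point at each level? And how large is the difference between each of those levels and the level of the geometry? Energies are given in electronic energy at B3LYP-D3(BJ)/def2-SVP in the gas phase and a barrier is counted from the reactant at its lowest located minimum, unless something else is named. The starting value for this step is a barrier of 36.9 kcal/mol above the reactant at its lowest located minimum, in electronic energy at B3LYP-D3(BJ)/def2-SVP in the gas phase.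

A single point that exchanges the basis set alone yields a barrier of 37.3 kcal/mol above the reactant at its lowest located minimum, in electronic energy at B3LYP-D3(BJ)/6-31G(d)//B3LYP-D3(BJ)/def2-SVP in the gas phase. A further functional then enters with two basis sets. With the first, the calculation arrives at a barrier of 45.5 kcal/mol above the reactant at its lowest located minimum, in electronic energy at M06-2X/6-311+G(d,p)//B3LYP-D3(BJ)/def2-SVP in the gas phase. With the second, it arrives at a barrier of 46.6 kcal/mol above the reactant at its lowest located minimum, in electronic energy at M06-2X/def2-TZVP//B3LYP-D3(BJ)/def2-SVP in the gas phase. Two more functionals close the series, each with a basis set of its own. One of them yields a barrier of 45.0 kcal/mol above the reactant at its lowest located minimum, in electronic energy at ωB97M-V/def2-TZVP//B3LYP-D3(BJ)/def2-SVP in the gas phase. The other yields a barrier of 42.3 kcal/mol above the reactant at its lowest located minimum, in electronic energy at ωB97X-D/6-311+G(d,p)//B3LYP-D3(BJ)/def2-SVP in the gas phase.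

Now the reaction energies, taken in the same sequence. The level of the geometry returns a reaction energy that comes to 6.2 kcal/mol between the separate, relaxed molecules of the two sides, in electronic energy at B3LYP-D3(BJ)/def2-SVP in the gas phase. The exchanged basis set returns a reaction energy that comes to 8.6 kcal/mol between the separate, relaxed molecules of the two sides, in electronic energy at B3LYP-D3(BJ)/6-31G(d)//B3LYP-D3(BJ)/def2-SVP in the gas phase. The next pair of levels returns a reaction energy that comes to 6.8 kcal/mol between the separate, relaxed molecules of the two sides, in electronic energy at M06-2X/6-311+G(d,p)//B3LYP-D3(BJ)/def2-SVP in the gas phase and a reaction energy that comes to 5.9 kcal/mol between the separate, relaxed molecules of the two sides, in electronic energy at M06-2X/def2-TZVP//B3LYP-D3(BJ)/def2-SVP in the gas phase. The last pair returns a reaction energy that comes to 5.3 kcal/mol between the separate, relaxed molecules of the two sides, in electronic energy at ωB97M-V/def2-TZVP//B3LYP-D3(BJ)/def2-SVP in the gas phase and a reaction energy that comes to 4.0 kcal/mol between the separate, relaxed molecules of the two sides, in electronic energy at ωB97X-D/6-311+G(d,p)//B3LYP-D3(BJ)/def2-SVP in the gas phase.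

There remains the question of the differences between the barriers, level by level, again in the same sequence. For the exchanged basis set, from B3LYP-D3(BJ)/def2-SVP to B3LYP-D3(BJ)/6-31G(d)//B3LYP-D3(BJ)/def2-SVP the barrier, counted from the reactant at its lowest located minimum, moves by 0.4 kcal/mol: the two values count as about the same; both barriers are in electronic energy in the gas phase. For the next pair of levels, the first shift is this: from B3LYP-D3(BJ)/def2-SVP to M06-2X/6-311+G(d,p)//B3LYP-D3(BJ)/def2-SVP the barrier, counted from the reactant at its lowest located minimum, rises by 8.6 kcal/mol; both barriers are in electronic energy in the gas phase. With the second basis set of that pair, from B3LYP-D3(BJ)/def2-SVP to M06-2X/def2-TZVP//B3LYP-D3(BJ)/def2-SVP the barrier, counted from the reactant at its lowest located minimum, rises by 9.7 kcal/mol; both barriers are in electronic energy in the gas phase. The two remaining functionals close the account. For the first of them, from B3LYP-D3(BJ)/def2-SVP to ωB97M-V/def2-TZVP//B3LYP-D3(BJ)/def2-SVP the barrier, counted from the reactant at its lowest located minimum, rises by 8.1 kcal/mol; both barriers are in electronic energy in the gas phase. For the second, from B3LYP-D3(BJ)/def2-SVP to ωB97X-D/6-311+G(d,p)//B3LYP-D3(BJ)/def2-SVP the barrier, counted from the reactant at its lowest located minimum, rises by 5.4 kcal/mol; both barriers are in electronic energy in the gas phase.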